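`C1CO[B:7]([CH2:2][CH:3]=[CH2:1])O1.[CH2:5]=[O:6]`

Boron B7 in `C1CO[B:7]([CH2:2][CH:3]=[CH2:1])O1` stands in a five-membered ring with two oxygens and two carbons, and outside that ring it carries an allyl group through C2. C2 is a methylene carbon bound to boron, C3 bears one hydrogen, and C1 is the methylene end of the carbon-carbon double bond between C3 and C1. The partner, `[CH2:5]=[O:6]`, is formaldehyde: C5 bears two hydrogens and is double-bonded to O6. The whole step reads `C1CO[B:7]([CH2:2][CH:3]=[CH2:1])O1.[CH2:5]=[O:6]>>C1CO[B:7]([O:6][CH2:5][CH2:1][CH:3]=[CH2:2])O1`. As drawn, from left to right, this step is an allylboration of an aldehyde. The new bond C1-C5 forms between the methylene end of the allyl group and the aldehyde carbon. The new bond B7-O6 forms between boron and the aldehyde oxygen. C2-B7 breaks. C3-C2 rises to a double bond, C1-C3 drops to a single bond, and O6-C5 drops to a single bond. At the saddle point the reacting atoms form a ring of six atoms, in a boat shape. New in `C1CO[B:7]([O:6][CH2:5][CH2:1][CH:3]=[CH2:2])O1` are the boron-oxygen bond at B7 and, on O6, a chain of four carbons with a terminal double bond. Barriers from the separated molecules, in electronic energy, in the gas phase, on geometries optimised at B3LYP-D3(BJ)/def2-SVP. 6.6 kcal/mol at M06-2X/def2-TZVP, 9.2 kcal/mol at ωB97M-V/def2-TZVP: this step's barrier moves by +2.6 kcal/mol between the two. The median move among 56 steps of its class computed alike is +2.1 kcal/mol; eight of ten of those steps lie between +1.6 kcal/mol and +2.6 kcal/mol: this step lies at the upper edge of that span. On a next step computed alike the M06-2X/def2-TZVP barrier and the class's median together estimate the barrier that ωB97M-V/def2-TZVP would give, allowance 0.5 kcal/mol: no fewer than eight of ten counted steps lay within the allowance. Left as they are, this step's two barriers are 2.6 kcal/mol apart; the class's median added gives a sum of 8.7 kcal/mol, 0.5 kcal/mol away: within the allowance. This step is itself among the 56 steps counted.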